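`[n:8]1(nc([cH:1][c:3]1-[c:4]1[c:10](ccc([cH:9]1)OC)[O:2]C)-c1ccc(Cl)cc1)-[c:7]1[cH:5]cccc1`, compound P, starts at a chlorophenyl ring, runs through a pyrazole ring whose N8 carries a phenyl group, and arrives at C3, which is bonded to C4 of a dimethoxyphenyl ring. `[cH:21]1ccc2ccc[n:20][c:12]2[c:16]1-[c:13]1[cH:15]cc(C(=O)N2C[C@@]3(C[C@H]2CC(C)(C3)C)C)c[c:17]1[O:19]C`, compound Q, starts at a bridged bicyclic amine, whose nitrogen is bonded to a carbonyl group; that carbonyl carbon sits on a benzene ring opposite C13, and C13 is bonded to C16 of a quinoline ring. The step, each time, is the passage of two linked aromatic rings through one plane. At each axis a benzene ring meets a second aromatic ring, and each benzene ring has a methoxy group on a carbon beside the axis. The partner ring differs: the pyrazole ring of compound P offers a nitrogen with a phenyl group on it, whereas the quinoline ring of compound Q offers a ring-fusion carbon bonded to N20. Both geometries and energies were computed with OrbMol v2, a neural network potential. Around C4-C3 of compound P, C10 bears a methoxy group, C9 bears a hydrogen, N8 bears an aryl ring and C1 bears a hydrogen. In the flat form of compound P C10 lines up with C1, and C9 with N8. Numbers mean gas-phase electronic energy, measured from the first minimum. The turn takes a climb of 5.0 kcal/mol to the saddle point for compound P. Each barrier comes from one starting conformer only. The twist about C4-C3 of compound P goes from about 45° before the turn to 0° in the transition state and to about 50° after the turn. At the saddle point, where C10 of compound P meets C1, O2···H1 is down to 2.16 Å. At the saddle point, where C9 of compound P meets N8, H9···C7 is down to 2.22 Å. N8-C7 of compound P turns as well on the way. End minus start of compound P comes to 0.1 kcal/mol, and the two count as level. The potential aims to copy ωB97M-V in def2-TZVPD. The second walk ends at the quinoline ring, where the carbon and nitrogen atoms of the fused system stand next to the moving part. Around C13-C16 of compound Q, C17 bears a methoxy group, C15 bears a hydrogen, C12 belongs to a fused ring and C21 bears a hydrogen. In the flat form of compound Q C17 lines up with C21, and C15 with C12. The same motion meets a 10.2 kcal/mol barrier for compound Q. The twist about C13-C16 of compound Q goes from about 60° before the turn to 0° at the saddle and to about 60° after the turn. Where C17 of compound Q passes C21, the nearest approach is O19···H21 at 1.91 Å. At the saddle point, where C15 of compound Q meets C12, H15···N20 is down to 1.98 Å. The angle C17-C13-C16 of compound Q is 121° before the turn, 125° in the transition state and 121° after the turn. C13-C16 of compound Q is 1.49 Å before the turn, 1.51 Å in the transition structure and 1.49 Å after the turn. Each molecule has a single located transition state here, and more may exist. End minus start of compound Q comes to 0.4 kcal/mol, and the two count as level. The barrier of compound Q is 5.2 kcal/mol higher than that of compound P. Compound P ends in a chlorophenyl ring and carries a second methoxy group, while compound Q ends in a bridged amide. The molecules differ in more than the groups beside the axis.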